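`C1[CH:7]=[CH:1][CH:8]=[CH:9]1.O=C/[CH:4]=[CH:5]/C(F)(F)F`

Six reacting atoms make up the ring in which the bonds change: C7, C1, C8 and C9 of the diene `[CH:1]1=[CH:7]C[CH:9]=[CH:8]1`, and C4 and C5 of its partner. Two bonds form, C7-C4 and C9-C5. C1-C8 rises to a double bond, while C7-C1, C8-C9 and C4-C5 each drop to a single bond. Two partners are compared here, `O=C/[CH:4]=[CH:5]/C(F)(F)F` and `O=C/[CH:4]=[CH:5]/c1ccco1`. C4 bears the aldehyde group in both. The one difference stands on C5: a trifluoromethyl group in one partner, a 2-furyl group in the other. C5 is one end of the forming bond C9-C5. The varied group therefore sits directly on an atom that gains a bond.

What has to be known? How high is each barrier? How far have the new bonds come at each transition state, and how evenly? What charge sits on C5? Where does each reaction end?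

The terms come before any height: the level is ωB97M-V/def2-TZVP//B3LYP-D3(BJ)/def2-SVP in the gas phase and the energies are given in electronic energy, unless something else is named; a barrier is counted from the separated molecules. Each member's transition state is the endo one; the exo paths are not compared here. Going from the trifluoromethyl member to the 2-furyl member raises the barrier in electronic energy above the separated molecules at ωB97M-V/def2-TZVP//B3LYP-D3(BJ)/def2-SVP in the gas phase by 4.9 kcal/mol, from 9.7 kcal/mol to 14.6 kcal/mol.

A gap between two barriers says nothing yet about the structures behind it, and each transition state needs a look of its own. For what follows, the bond orders are of Wiberg's kind, in the IAO basis and the charges are IAO charges, at B3LYP-D3(BJ)/def2-SVP. The bond to ask about is C9-C5, at the carbon that carries the varied group. Within the trifluoromethyl member, at the transition state of the trifluoromethyl member, C7-C4 is less advanced than C9-C5.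

How far have the two new bonds come in each member? The mean share of their change in bond order that the two forming bonds have made at the transition state of the 2-furyl member, 42%, is larger than that at the transition state of the trifluoromethyl member, 36%. How evenly do they form? The synchronicity at the transition state of the trifluoromethyl member, 0.71, is smaller than that at the transition state of the 2-furyl member, 0.89. And where on the path does each transition state stand? The transition state of the trifluoromethyl member is early, and the transition state of the 2-furyl member is central.

Next comes the electron count on the reacting carbons, beginning with the one that bears the group. The charge on C5 at the transition state of the trifluoromethyl member, -0.17 e, is more negative than that at the transition state of the 2-furyl member, -0.13 e. For the remaining carbons in question, the two members are about the same in the charge on C7, the charge on C9 and the charge on C4, all at the transition state.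

Where does each reaction end? The reaction energy in electronic energy between the separate, relaxed molecules of the two sides at ωB97M-V/def2-TZVP//B3LYP-D3(BJ)/def2-SVP in the gas phase for the 2-furyl member, -24.2 kcal/mol, is higher than that for the trifluoromethyl member, -33.8 kcal/mol.

One check remains for the sceptic: how do the two barriers stand at the level used for the geometries? The barrier in electronic energy above the separated molecules at B3LYP-D3(BJ)/def2-SVP in the gas phase for the 2-furyl member, 10.1 kcal/mol, is higher than that for the trifluoromethyl member, 2.7 kcal/mol.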